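`CCC[C@H:1]([CH3:7])[S@:5](C)=[O:6]`

The bonds to be made and broken, H7-O6 on one side and H7-C7 and C1-S5 on the other, are named from the atoms labelled in `CCC[C@H:1]([CH3:7])[S@:5](C)=[O:6]>>CCC[CH:1]=[CH2:7].C[S:5][OH:6]`, H7 being a hydrogen that starts on C7. The step drawn here, read from left to right, is a sulfoxide syn elimination.

The reactant `CCC[C@H:1]([CH3:7])[S@:5](C)=[O:6]` is one neutral molecule built on a five-carbon chain. Its sulfur, S5, is attached to C1, the chain carbon next to the methyl end C7. C1 carries four different substituents: S5, one hydrogen, a propyl group and C7. It is drawn with a defined configuration. S5 is also drawn as a stereocentre, and its three substituents are C1, a methyl group and O6. O6 is bonded to S5 alone and carries no hydrogen. C7 has three hydrogens, and H7 names the one that changes its partner.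

The named atoms lie along one connected path: H7 on C7, C7 on C1, C1 on S5, S5 on O6. H7 passes from C7 to O6. C1-S5 breaks. C7-C1 rises to a double bond, and S5-O6 drops to a single bond. No bond of the propyl group or of the methyl group on sulfur changes, and no atom in the drawn structures carries a formal charge.

One molecule becomes two, `[CH2:7]=[CH:1]CCC` and `C[S:5][OH:6]`. New in the alkene is the double bond between C1 and C7: C1 now bears the propyl group and one hydrogen, and C7 is a methylene end. New in the sulfur product is H7-O6: S5 now bears the methyl group and a hydroxyl oxygen, O6. The stereocentre drawn at C1 is gone.

Barriers from the reactant at its lowest located minimum, in electronic energy, in the gas phase, on geometries optimised at B3LYP-D3(BJ)/def2-SVP. At M06-2X/def2-TZVP this step's barrier is 33.8 kcal/mol, at ωB97M-V/def2-TZVP 35.3 kcal/mol: a move by +1.5 kcal/mol. Among the 35 steps of its class computed alike the median move is +1.6 kcal/mol; between +1.1 kcal/mol and +1.9 kcal/mol lie eight of ten: this step lies inside that span. In eight of ten or more of these steps the class's median, added to the barrier at M06-2X/def2-TZVP, gave the barrier at ωB97M-V/def2-TZVP to within 0.5 kcal/mol: on a next step of the class computed alike allow for that much. On this step itself 33.8 kcal/mol with the median added gives 35.4 kcal/mol, 0.1 kcal/mol from the 35.3 kcal/mol at ωB97M-V/def2-TZVP: within that allowance; with nothing added the two barriers lie 1.5 kcal/mol apart; this step is itself among the 35 steps counted.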